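`Fc1ccccc1[C:7]1=[C:3](C(F)(F)F)[C@@H:6]2CC[C@H:1]1[C:5]2=[O:2]`

Two bonds have to be broken, C1-C5 and C6-C5, and both belong to the carbonyl carbon C5 of the reactant in `Fc1ccccc1[C:7]1=[C:3](C(F)(F)F)[C@@H:6]2CC[C@H:1]1[C:5]2=[O:2]>>[O+:2]#[C-:5].Fc1ccccc1[C:7]1=[CH:1]CC[CH:6]=[C:3]1C(F)(F)F`. As drawn, from left to right, this step is a cheletropic loss of carbon monoxide from a cyclic ketone to a diene. The reactant `[O:2]=[C:5]1[C@H:6]2CC[C@@H:1]1[C:7](c1ccccc1F)=[C:3]2C(F)(F)F` is a bicyclic ketone. Its six-membered carbocycle runs through C1, C7, C3 and C6, and two methylene carbons link C6 back to C1. The carbonyl carbon C5 forms a one-atom bridge between C1 and C6, and each of these two bridgehead carbons carries one hydrogen. The one carbon-carbon double bond of the ketone joins C7 and C3; C7 bears an ortho-fluorophenyl group and C3 a trifluoromethyl group. The small product `[C-:5]#[O+:2]` is carbon monoxide, built from C5 and O2. The C5-O2 bond, drawn double in the ketone, is drawn triple in this product, with a formal positive charge on O2 and a formal negative charge on C5. The diene `Fc1ccccc1[C:7]1=[CH:1]CC[CH:6]=[C:3]1C(F)(F)F` is a six-membered ring with two carbon-carbon double bonds. C1-C7 rises to a double bond, C3-C6 rises to a double bond, and C7-C3 drops to a single bond. C1 and C6, stereocentres in the ketone, are the ends of the diene, and C7 and C3 are its inner carbons. All barriers rest on electronic energies from B3LYP-D3(BJ)/def2-SVP; every barrier is taken from the reactant at its lowest located minimum; a solvent model enters by single points alone, on the geometries optimised in the gas phase. For this step the calculation gives a barrier of 37.2 kcal/mol in a conductor-like polarizable continuum model of acetonitrile and of 38.4 kcal/mol in the SMD (solvation model based on density) continuum model of acetonitrile; that makes a shift of +1.2 kcal/mol. Taking the 453 counted steps of the class together, the shifts centre on a median of +1.3 kcal/mol, with eight of ten inside +1.0 kcal/mol to +2.1 kcal/mol; this step, itself counted, lies within that span. As for a further step of this class, to get the barrier in the SMD model of acetonitrile, add 1.3 kcal/mol to the one in the conductor-like model of acetonitrile, the margin being 0.8 kcal/mol (so far does the span reach from its median); the margin takes up the spread of the shift: how near a continuum model comes to a real solvent is another matter; at 0.8 kcal/mol the margin is over half of the median's 1.3 kcal/mol: the rule says which way the barrier shifts rather than how far. With this step's own numbers the rule reads 37.2 kcal/mol plus 1.3 kcal/mol, or 38.5 kcal/mol; computed in the SMD model of acetonitrile, the barrier is 38.4 kcal/mol; the gap, 0.1 kcal/mol, lies inside the margin; with nothing added the gap would be 1.2 kcal/mol.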